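The forecaster had the drawn structures and the list of bonds that change, and it had no number of the calculation. The reaction as drawn is `C/[C:2](C1CC1)=[S+:9]\[O-:7].COC(=O)[CH:5]=[CH2:8]>>COC(=O)[C@H:5]1[C@@:2](C)(C2CC2)[S:9][O:7][CH2:8]1`. As drawn, from left to right, this step is a 1,3-dipolar cycloaddition of a sulfine (a thiocarbonyl oxide) to an alkene. Partner A is `C/[C:2](=[S+:9]\[O-:7])C1CC1`, which bears C2, O7 and S9, and partner B is `[CH2:8]=[CH:5]C(=O)OC`, which bears C5 and C8. In partner A, S9 carries the formal positive charge and O7 the formal negative charge. C2 bears a methyl and a cyclopropyl group, C5 bears the ester group, and C8 is the unsubstituted methylene end of partner B. The drawn product holds a ring of five atoms: C2, S9, O7, C8 and C5, in that sequence around it. C2-C5 and O7-C8 are the two new bonds. C2-S9 and C5-C8, both drawn double at the start, each drop to a single bond.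

The forecaster reasoned that C2-C5 should lag because it would join a fully substituted carbon to a substituted one. The forecaster expected O7-C8 to be the more advanced bond since C8 should be the natural target for the negatively charged O7. One would then expect C2-C5 to remain long at the transition state and O7-C8 to stand closer. The forecaster judged the transition state to be central since one bond should be well formed and the other still distant. The forecaster reasoned that a bimolecular step would add an entropy cost in free energy on top of the electronic barrier. It arrived at its figure for the barrier from these costs.

Turning to the calculation, the path has a single stage. The optimised saddle point has C2-C5 at 2.41 Å at the transition state. The forecast of 2.45 Å for C2-C5 came out 0.04 Å too long, which counts as a hit. The carbon-oxygen contact in that structure appears as O7-C8 at 1.94 Å. The forecast of 2.10 Å for O7-C8 came out 0.16 Å too long. For comparison, the finished ring has C2-C5 at 1.57 Å at the product end of the path and O7-C8 at 1.41 Å.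

Distances are one measure of the saddle point, and electron counts are another. The charges are IAO charges and the bond orders are of Wiberg's kind, in the IAO basis, at B3LYP-D3(BJ)/def2-SVP. Between the two molecules, partner A has given up 0.05 e of charge at the transition state, and partner B has taken up 0.05 e of charge at the transition state. On the oxygen of partner A the calculation has O7 with a charge of -0.80 e at the reactant end of the path and O7 with a charge of -0.65 e at the transition state. The carbon across from C5 shows C2 with a charge of -0.20 e at the reactant end of the path and C2 with a charge of -0.08 e at the transition state. In partner B the substituted carbon has C5 with a charge of -0.20 e at the reactant end of the path and C5 with a charge of -0.26 e at the transition state. Its methylene neighbour has C8 with a charge of -0.21 e at the reactant end of the path and C8 with a charge of -0.14 e at the transition state.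

The new bonds at the saddle point carry a C2-C5 bond order of 0.28 and an O7-C8 bond order of 0.45. Of the bonds already present in the two molecules, the three at issue carry a C2-S9 bond order of 1.30, a C5-C8 bond order of 1.42 and an S9-O7 bond order of 1.09. Counted as progress, C2-C5 has covered 29% of the way to its product bond order, and O7-C8 has covered 46% of the way to its product bond order. On average the two forming bonds stand at 37% of their change in bond order. The same structure has a synchronicity of 0.78 at the transition state. On the place of the saddle point along the path, the blind forecast that the transition state would be central does not hold: the transition state is early.

What remains is the energy of the step. Energies are given in free energy (harmonic, 1 M) at ωB97M-V/def2-TZVP//B3LYP-D3(BJ)/def2-SVP in the gas phase, unless something else is named, and a barrier is counted from the separated molecules. Across the whole step the calculation has a reaction energy in free energy (harmonic, 1 M) between the separate, relaxed molecules of the two sides at ωB97M-V/def2-TZVP//B3LYP-D3(BJ)/def2-SVP in the gas phase that comes to -13.3 kcal/mol. For the medium, going from the gas phase to the SMD (solvation model based on density) continuum model of acetonitrile at B3LYP-D3(BJ)/def2-SVP, in electronic energy, raises the barrier, counted from the separated molecules, by 2.1 kcal/mol. Likewise, going from the gas phase to the SMD (solvation model based on density) continuum model of toluene at B3LYP-D3(BJ)/def2-SVP, in electronic energy, raises the barrier, counted from the separated molecules, by 1.9 kcal/mol. As for the height of the climb itself, keeping the structures of the saddle point and of the minima on both sides as B3LYP-D3(BJ)/def2-SVP gave them, the barrier in free energy (harmonic, 1 M) above the separated molecules in the gas phase is 19.6 kcal/mol at B3LYP-D3(BJ)/def2-SVP, 31.8 kcal/mol at B3LYP/6-31G(d), 24.6 kcal/mol at M06-2X/6-311+G(d,p), 19.7 kcal/mol at PBE0-D3(BJ)/def2-SVP and 31.2 kcal/mol at ωB97M-V/def2-TZVP. The blind forecast of 30.0 kcal/mol for the barrier in free energy (harmonic, 1 M) above the separated molecules at ωB97M-V/def2-TZVP//B3LYP-D3(BJ)/def2-SVP in the gas phase came out 1.2 kcal/mol too low, which counts as a hit.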